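Which bonds go in this loss of carbon dioxide, and what margin should I keep on a further step of the class?

Let us start from the drawing: `CO[C:11]1=[C:8](C)[C@H:9]2[C:10](C)=[CH:1][C@@H:6]1[O:5][C:2]2=O>>CO[c:11]1[cH:6][cH:1][c:10](C)[cH:9][c:8]1C.O=[C:2]=[O:5]`.

The step drawn here, read from left to right, is a retro-Diels-Alder loss of carbon dioxide from the bicyclic adduct of a 2-pyrone and an alkyne.

At C9 sit one hydrogen and the bridge carbon C2, which carries the carbonyl oxygen. The ring neighbours of C9 are C8 and C10, each with a methyl group. At C6 sit one hydrogen and the bridge oxygen O5. The ring neighbours of C6 are C1, with a hydrogen, and C11, with the methoxy group.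

The reactant is a bicycle built on a six-membered carbon ring. A lactone bridge of two atoms, C2 and O5, spans that ring between C9 and C6. The ring also holds the double bonds C8-C11 and C10-C1.

The product side has two separate molecules. One is carbon dioxide, made of C2, O5 and the carbonyl oxygen. The other is a methoxybenzene with two methyl groups, and its benzene ring is made of the six ring carbons.

Two bonds break, C9-C2 and C6-O5, and no bond appears between atoms that were unbonded in the reactant. O5-C2 rises to a double bond.

One set of geometries, optimised at B3LYP-D3(BJ)/def2-SVP, serves both levels; by reaction energy is meant the difference between the separate, relaxed molecules of the two sides; the energies are electronic, in the gas phase. The reaction energy of this step is -47.2 kcal/mol at B3LYP-D3(BJ)/def2-SVP, -43.4 kcal/mol at ωB97M-V/def2-TZVP: a shift of +3.8 kcal/mol. Among the 367 steps counted for this class, the same change of level shifts the reaction energy by +3.6 kcal/mol in the median, by +3.0 kcal/mol to +4.4 kcal/mol in eight of ten; this step, one of those counted, lies inside that span. With a further step of this class in hand, the estimate of the reaction energy at ωB97M-V/def2-TZVP is the value at B3LYP-D3(BJ)/def2-SVP plus 3.6 kcal/mol; 0.8 kcal/mol is the margin, as far as that span reaches from the median; it is the shift's spread that the margin measures: how near either level comes to the true value is another matter. This step by the rule: -47.2 kcal/mol plus 3.6 kcal/mol comes to -43.6 kcal/mol; at ωB97M-V/def2-TZVP the calculation gives -43.4 kcal/mol, 0.2 kcal/mol away, inside the margin.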